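I begin with the two reactants as drawn. One is `CN(C)C[C:4](=O)[C:9](C)([CH3:1])N`, the other is `C[C:9]([CH3:1])(N)[CH:4]=O`. In each, a quaternary carbon, C9, bears an amino group, two methyl groups and the carbonyl carbon C4. One of those methyl carbons is C1, and it bears H1. The single change sits on C4 itself, an atom that gets one bond and gives up another. In one member C4 bears a (dimethylamino)methyl group, in the other only a hydrogen.

Next I write down what has to change. The labelled reaction is `CN(C)C[C:4](=O)[C:9](C)(N)[CH3:1]>>C[C:9](N)=[CH2:1].CN(C)C[CH:4]=O`. C4-H1 forms. C1-H1 breaks. C9-C4 breaks. C9-C1 rises to a double bond. The products are `C=C(C)N` in both cases, beside `CN(C)CC=O` or `C=O`. At the saddle point the reacting atoms form a ring of four atoms.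

What would one say from the structures alone? The forecaster reasoned that a carbonyl carbon bearing only hydrogen would be a willing acceptor for the migrating hydrogen. It reasoned that the larger group would be pushed against the methyl and amino groups on the quaternary carbon at the saddle point. The forecaster thought that the alkyl group would feed electron density to the carbonyl carbon and make it a poorer acceptor. It also thought that the dimethylamino nitrogen could fold back toward the amino group in the reactant, which would stabilise the reactant and add to the barrier. The forecaster expected the hydrogen member to have the lower barrier.

I need energies now, and I fix the convention: energies are given in electronic energy at B3LYP-D3/TZVP in the gas phase, unless something else is named, and a barrier is counted from the reactant as the data set optimised it on its own. The energies are the RGD1 data set's own, at B3LYP-D3/TZVP; the set assigned each saddle point to its reaction with a trained classifier and reports no path followed from any of them at a DFT level; bond orders and charges are ours, at B3LYP-D3(BJ)/def2-SVP on the data set's geometries. On which member: the blind forecast that the hydrogen member would have the lower barrier holds: the barrier in electronic energy at B3LYP-D3/TZVP in the gas phase (above the reactant as the data set optimised it on its own) for the (dimethylamino)methyl member, 77.4 kcal/mol, is higher than that for the hydrogen member, 74.2 kcal/mol. As for the size of the gap, the blind forecast of 3.0 kcal/mol for the gap by which the hydrogen member would lie below the other, both barriers taken in electronic energy at B3LYP-D3/TZVP in the gas phase (above the reactant as the data set optimised it on its own), came out 0.2 kcal/mol too small, which counts as a hit. I note the difference itself: the barrier in electronic energy at B3LYP-D3/TZVP in the gas phase (above the reactant as the data set optimised it on its own) of the (dimethylamino)methyl member lies 3.2 kcal/mol above that of the hydrogen member.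

Now I look at each saddle point. One definition comes in here: bond orders are Wiberg bond orders in the IAO basis and charges are IAO charges, at B3LYP-D3(BJ)/def2-SVP on the data set's geometries. The changed group stands on C4. I ask about the bonds at C4. For one member, C4-H1 is further along than C9-C4 at the transition state of the (dimethylamino)methyl member, and C1-H1 is further along than C9-C4 at the transition state of the (dimethylamino)methyl member. I turn to the other member: at the transition state of the hydrogen member, C4-H1 is further along than C9-C4, and at the transition state of the hydrogen member, C1-H1 is further along than C9-C4. On position, the transition state is central in both members. I check the rest side by side: the two members are about the same in the mean share of their change in bond order that the three forming and breaking bonds have made, the charge on H1, the charge on C1, the charge on C9 and the synchronicity, all at the transition state. One atom remains, the one that bears the changed group: the charge on C4 at the transition state of the (dimethylamino)methyl member, 0.23 e, is more positive than that at the transition state of the hydrogen member, 0.10 e. I finish with the two sides of the step: the reaction energy in electronic energy at B3LYP-D3/TZVP in the gas phase (between the molecules of the two sides, each as the data set optimised it on its own) for the (dimethylamino)methyl member, 21.9 kcal/mol, is lower than that for the hydrogen member, 23.8 kcal/mol.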